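We begin at the reactant end of the path, where no bond has started to change, and we write the whole step on the board: `CS(=O)(=O)[N:2]=[N+:9]=[N-:3].c1coc(C[C:5]#[CH:6])n1>>CS(=O)(=O)[n:2]1[n:9][n:3][c:5](Cc2ncco2)[cH:6]1`. The step drawn here, read from left to right, is a 1,3-dipolar cycloaddition of an azide to an alkyne.

Let us read the left side slowly. The azide is `CS(=O)(=O)[N:2]=[N+:9]=[N-:3]`. Its three nitrogens form a chain, N2, N9 and N3, with N9 in the middle carrying the formal positive charge and N3 at the other end carrying the formal negative charge. N2 is the nitrogen bonded to the sulfur of the methylsulfonyl group. The alkyne is `[CH:6]#[C:5]Cc1ncco1`. C5 and C6 share the triple bond. C6 is the terminal carbon and carries a hydrogen, and C5 carries a methylene group that links it to a five-membered ring holding one oxygen and one nitrogen. That ring appears unchanged on the right side.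

Now the right side, `CS(=O)(=O)[n:2]1[cH:6][c:5](Cc2ncco2)[n:3][n:9]1`. Two bonds form: N2-C6 and N3-C5. The product holds two five-membered rings, the old one and a new one. The methylsulfonyl group stays on N2, the methylene group stays on C5, and C6 keeps its hydrogen.

Two matters stay open as we set off along the path: the place of the transition state, and the order in which the bonds change. We fix our terms now: unless something else is named, barriers are counted from the complex of the two partners and given in electronic energy, in the gas phase, at B3LYP-D3(BJ)/def2-SVP. For the bonds, the bond orders are of Wiberg's kind, in the IAO basis.

Our eyes go to the atom pairs N2 and C6, N3 and C5. 25% of the way along the stretch of the path in which the bonds change, the electronic energy at B3LYP-D3(BJ)/def2-SVP in the gas phase lies 20.6 kcal/mol above the complex of the two partners; N2-C6 measures 2.22 Å (bond order 0.24), N3-C5 measures 2.24 Å (0.25).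

Where does the transition state lie? The transition state lies at 29% of the stretch of the path in which the bonds change. How high does it stand? The climb to it comes out as a barrier of 20.8 kcal/mol in electronic energy above the complex of the two partners at B3LYP-D3(BJ)/def2-SVP in the gas phase. Beside that value stands a barrier of 23.8 kcal/mol in electronic energy above the complex of the two partners at ωB97M-V/def2-TZVP//B3LYP-D3(BJ)/def2-SVP in the gas phase. How far have the two forming bonds come there? Early or late is judged here by the bond orders: on average the two forming bonds have come 22% of their way at the transition state (early under 40%, late over 60%), which makes it early; the place on the way, in per cent of the stretch, is a second measure. And does one of them stand further on than the other at that point? N2-C6 and N3-C5 are about equally far along at the transition state.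

Let us now take the whole stretch. Do N2-C6 and N3-C5 change together, or one after the other? Along the path N2-C6 and N3-C5 change together. At what place on the stretch is each of the two half changed? N2-C6 is half changed at 53% of the stretch of the path in which the bonds change, and N3-C5 is half changed at 53% of that stretch. Along the path the bonds change in one stage.

Now the other side of the saddle, and again the atoms N2, C6, N3 and C5. 75% of the way along the stretch of the path in which the bonds change, the electronic energy at B3LYP-D3(BJ)/def2-SVP in the gas phase lies 17.2 kcal/mol below the complex of the two partners; N2-C6 measures 1.67 Å (bond order 0.91), N3-C5 measures 1.64 Å (0.96). At 75% of that stretch the path is not yet at its end: the energy there lies 45.0 kcal/mol above the minimum at the product end of the path. The step has a reaction energy that comes to -62.2 kcal/mol in electronic energy between the minima at the two ends of the path at B3LYP-D3(BJ)/def2-SVP in the gas phase.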